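`FC(F)(F)c1cccc([C:3]2=[CH:9][CH:4]=[CH:8][C@@H:5]2[SiH3:1])c1`

Let us start at the board with the drawn reactant. It has a five-membered carbon ring. Its atoms run C3, C9, C4, C8, C5 and back to C3, and the double bonds are C3-C9 and C4-C8. C5 carries the silyl group and one hydrogen. Its ring neighbour C3 carries a phenyl ring with a trifluoromethyl group in the meta position. We write the whole step out: `FC(F)(F)c1cccc([C:3]2=[CH:9][CH:4]=[CH:8][C@@H:5]2[SiH3:1])c1>>FC(F)(F)c1cccc([C@@:3]2([SiH3:1])[CH:9]=[CH:4][CH:8]=[CH:5]2)c1`.

Now we compare the two sides. The Si1-C5 bond breaks and Si1-C3 forms, and the silyl group ends up on the carbon that holds the aryl group. C3-C9 drops to a single bond. C4-C8 drops to a single bond. C5-C8 rises to a double bond. C9-C4 rises to a double bond.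

The step drawn here, read from left to right, is a [1,5]-sigmatropic shift of a silyl group around a cyclopentadiene ring.

The saddle point and the minima on both sides are optimised at B3LYP-D3(BJ)/def2-SVP in the gas phase. Then M06-2X/6-311+G(d,p) and ωB97X-D/6-311+G(d,p) enter as single points on those structures. How high is the saddle point above the reactant? What does each of the further levels give for it? And how far does each stand from the geometry's own level?

Barriers are counted from the reactant at its lowest located minimum; unless something else is named they are given in electronic energy, in the gas phase, at B3LYP-D3(BJ)/def2-SVP. We begin with the geometry's own level, where the calculation finds a 17.3 kcal/mol barrier in electronic energy above the reactant at its lowest located minimum at B3LYP-D3(BJ)/def2-SVP in the gas phase. The single point with the Minnesota functional comes out at a 14.5 kcal/mol barrier in electronic energy above the reactant at its lowest located minimum at M06-2X/6-311+G(d,p)//B3LYP-D3(BJ)/def2-SVP in the gas phase. The remaining single point brings a 16.6 kcal/mol barrier in electronic energy above the reactant at its lowest located minimum at ωB97X-D/6-311+G(d,p)//B3LYP-D3(BJ)/def2-SVP in the gas phase.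

Now we turn to the two ends of the step, the product set against the reactant. The optimised structures themselves yield a reaction energy in electronic energy between the separate, relaxed molecules of the two sides at B3LYP-D3(BJ)/def2-SVP in the gas phase that comes to 7.7 kcal/mol. Next in the same order stands a reaction energy in electronic energy between the separate, relaxed molecules of the two sides at M06-2X/6-311+G(d,p)//B3LYP-D3(BJ)/def2-SVP in the gas phase that comes to 5.8 kcal/mol. The last of the three is a reaction energy in electronic energy between the separate, relaxed molecules of the two sides at ωB97X-D/6-311+G(d,p)//B3LYP-D3(BJ)/def2-SVP in the gas phase that comes to 6.4 kcal/mol.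

Back at the barrier, we put each further level beside the geometry's own, in the same order as before.

Set against B3LYP-D3(BJ)/def2-SVP, M06-2X/6-311+G(d,p)//B3LYP-D3(BJ)/def2-SVP lowers the barrier, counted from the reactant at its lowest located minimum, by 2.8 kcal/mol, both in electronic energy in the gas phase. And for the remaining level, set against B3LYP-D3(BJ)/def2-SVP, ωB97X-D/6-311+G(d,p)//B3LYP-D3(BJ)/def2-SVP moves the barrier, counted from the reactant at its lowest located minimum, by 0.7 kcal/mol, which counts as about the same, both in electronic energy in the gas phase.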